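Question: how does `C[C:1](=[O:3])C(C)[CH2:5]N` turn into `CC1C(N)C1(C)O` in one thermal step, how high is the barrier, and where on the path do the bonds change?

Start with the structures as drawn. C1 is the carbonyl carbon; it carries a methyl group and the oxygen O3. C5 is a methylene carbon that carries the amino group and the hydrogen H5. Between C1 and C5 sits one carbon atom, which bears a methyl group of its own. In the product these three carbon atoms make up a three-membered ring, O3 has become a hydroxyl oxygen, and C5 keeps its amino group. The labelled reaction is `CC([C:1](C)=[O:3])[CH2:5]N>>CC1[C:1](C)([OH:3])[CH:5]1N`. Two bonds form: the new bond C5-C1 closes the ring, and O3-H5 forms as the hydrogen arrives on oxygen. One bond breaks, namely C5-H5. The bond C1-O3 drops to a single bond. At the transition state the reacting atoms C5, H5, O3 and C1 form a ring of four atoms.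

What would one expect from this alone? The forecaster reasoned that no reagent or solvent assists the step, so that everything would have to happen inside one small cyclic array. It reasoned that the hydrogen would have to bridge two atoms that are themselves being drawn toward each other. The forecaster expected the amino group and the methyl groups to give only slight help. It therefore expected a very high barrier. The forecaster thought that the product should lie well above the reactant, so that the transition state should look like the product and come late. It expected C5-H5 to loosen ahead of the completion of O3-H5. The path should then run in two stages through a single saddle, the forecaster argued, with ring closure and the loosening at C5 in the opening stage and the settling of the hydrogen on oxygen in the closing one.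

Now the calculation, followed from the reactant end. As conventions, the level is B3LYP-D3(BJ)/def2-SVP in the gas phase and the energies are given in electronic energy, unless something else is named; a barrier is counted from the minimum at the reactant end of the path. Further, charges are IAO charges and bond orders are Wiberg bond orders in the IAO basis.

Look at the point near the start of the stretch, and there at the distance between the two carbon atoms and at the position of H5: at 9% of the stretch of the path in which the bonds change the electronic energy at B3LYP-D3(BJ)/def2-SVP in the gas phase is 37.3 kcal/mol above the minimum at the reactant end of the path, with C5-C1 at 1.98 Å (bond order 0.12), O3-H5 at 2.06 Å (0.01), C5-H5 at 1.09 Å (0.87).

The next thing to look at is the top of the path. For the location of the saddle, the transition state lies at 63% of the stretch of the path in which the bonds change. The climb to it comes out as a barrier of 88.5 kcal/mol in electronic energy above the minimum at the reactant end of the path at B3LYP-D3(BJ)/def2-SVP in the gas phase. A second level on the same geometries yields a barrier of 87.9 kcal/mol in electronic energy above the minimum at the reactant end of the path at ωB97M-V/def2-TZVP//B3LYP-D3(BJ)/def2-SVP in the gas phase. Regarding the height, the blind forecast of 78.0 kcal/mol for the barrier in electronic energy above the minimum at the reactant end of the path at B3LYP-D3(BJ)/def2-SVP in the gas phase was 10.5 kcal/mol too low. The blind forecast that the transition state would be late does not hold: judged by how far the bond changes have come, the transition state is central.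

Beyond the saddle the thing to look at is which of its two partners H5 now belongs to: at 78% of the stretch of the path in which the bonds change the electronic energy at B3LYP-D3(BJ)/def2-SVP in the gas phase is 75.3 kcal/mol above the minimum at the reactant end of the path, with C5-C1 at 1.75 Å (bond order 0.68), O3-H5 at 1.13 Å (0.58), C5-H5 at 1.75 Å (0.07).

Do the bonds change one after the other? On the sequence of the two bonds to hydrogen, the blind forecast that C5-H5 would change before O3-H5 along the path has the numbers leaning in its favour: the bond orders put C5-H5 ahead, though it does not lead by enough on every measure for a firm call. As to the shape of the path, the forecast that the path would run in two stages does not hold: the path has a single stage.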